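How far does the barrier of this step differ from one level of theory to another?

Start with the bonds in `CCC/[CH:5]=[S+:4]/[O-:6].FC(F)(F)[C:1]#[CH:8]>>CCC[C@@H:5]1[S:4][O:6][CH:8]=[C:1]1C(F)(F)F`: C5-C1 and O6-C8 have to be made, so two bonds form. C5-S4 drops to a single bond, and the triple bond C1-C8 drops to a double bond. Look at the partners as drawn. C5 carries the propyl chain and is double-bonded to S4, and S4 bears O6, with a formal plus charge on S4 and a formal minus charge on O6. C1 carries the trifluoromethyl group and is triple-bonded to C8, which carries a hydrogen. The step drawn here, read from left to right, is a 1,3-dipolar cycloaddition of a sulfine (a thiocarbonyl oxide) to an alkyne. At the saddle point the reacting atoms form a ring of five atoms.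

The saddle point and the minima on both sides were optimised at B3LYP-D3(BJ)/def2-SVP. Every other level here is a single point on those structures. How high is the barrier at each level, and what does each change of level do to it? What does the energy of the whole step come to?

The level is B3LYP-D3(BJ)/def2-SVP in the gas phase and the energies are given in electronic energy, unless something else is named; a barrier is counted from the separated molecules. We take the shifts now, going through the levels one functional after another, and by basis set within each functional. Set against B3LYP-D3(BJ)/def2-SVP, B3LYP/6-31G(d)//B3LYP-D3(BJ)/def2-SVP raises the barrier, counted from the separated molecules, by 7.4 kcal/mol, both in electronic energy in the gas phase. Next in the row, set against B3LYP-D3(BJ)/def2-SVP, B3LYP-D3(BJ)/def2-TZVP//B3LYP-D3(BJ)/def2-SVP raises the barrier, counted from the separated molecules, by 8.9 kcal/mol, both in electronic energy in the gas phase. Then comes a second functional: set against B3LYP-D3(BJ)/def2-SVP, M06-2X/6-31G(d)//B3LYP-D3(BJ)/def2-SVP raises the barrier, counted from the separated molecules, by 3.2 kcal/mol, both in electronic energy in the gas phase. A third functional enters next, and set against B3LYP-D3(BJ)/def2-SVP, ωB97X-D/def2-SVP//B3LYP-D3(BJ)/def2-SVP raises the barrier, counted from the separated molecules, by 4.6 kcal/mol, both in electronic energy in the gas phase. With that functional on a different basis set, set against B3LYP-D3(BJ)/def2-SVP, ωB97X-D/def2-TZVP//B3LYP-D3(BJ)/def2-SVP raises the barrier, counted from the separated molecules, by 13.5 kcal/mol, both in electronic energy in the gas phase.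

Now to the barriers themselves, with the level of the geometry leading and the others in the same order as before. Keeping the structures of the saddle point and of the minima on both sides as B3LYP-D3(BJ)/def2-SVP gave them, the barrier in electronic energy above the separated molecules in the gas phase is 5.4 kcal/mol at B3LYP-D3(BJ)/def2-SVP, 12.9 kcal/mol at B3LYP/6-31G(d), 14.3 kcal/mol at B3LYP-D3(BJ)/def2-TZVP, 8.6 kcal/mol at M06-2X/6-31G(d), 10.0 kcal/mol at ωB97X-D/def2-SVP and 18.9 kcal/mol at ωB97X-D/def2-TZVP.

The open question that remains is the energy of the whole step, taken in that same order. The calculation gives a reaction energy in electronic energy between the separate, relaxed molecules of the two sides at B3LYP-D3(BJ)/def2-SVP in the gas phase that comes to -73.8 kcal/mol. Next comes a reaction energy in electronic energy between the separate, relaxed molecules of the two sides at B3LYP/6-31G(d)//B3LYP-D3(BJ)/def2-SVP in the gas phase that comes to -65.5 kcal/mol. After that stands a reaction energy in electronic energy between the separate, relaxed molecules of the two sides at B3LYP-D3(BJ)/def2-TZVP//B3LYP-D3(BJ)/def2-SVP in the gas phase that comes to -53.8 kcal/mol. The second functional brings a reaction energy in electronic energy between the separate, relaxed molecules of the two sides at M06-2X/6-31G(d)//B3LYP-D3(BJ)/def2-SVP in the gas phase that comes to -77.1 kcal/mol. The row continues with a reaction energy in electronic energy between the separate, relaxed molecules of the two sides at ωB97X-D/def2-SVP//B3LYP-D3(BJ)/def2-SVP in the gas phase that comes to -78.0 kcal/mol. It closes with a reaction energy in electronic energy between the separate, relaxed molecules of the two sides at ωB97X-D/def2-TZVP//B3LYP-D3(BJ)/def2-SVP in the gas phase that comes to -58.2 kcal/mol.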